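The question is how high the barrier of the step `[H]/N=C\[N+:3](N)([O-:9])[CH2:8]C>>[H]/N=C\[N:3](N)[O:9][CH2:8]C` stands, and what margin to keep on a further step of its class. C8-O9 has to form and C8-N3 has to break. In this step, as in every member of its class, a carbon-oxygen bond forms and a carbon-nitrogen bond breaks; the members are steps that start from one molecule, all from a public data set and recomputed here. Membership goes by the changing bonds and by which of them share an atom, not by what else the molecule bears; the largest member has 10 non-hydrogen atoms. The reactant `[H]/N=C\[N+:3](N)([O-:9])[CH2:8]C` is a neutral molecule of seven non-hydrogen atoms that carries two formal charges: N3 bears the positive charge and O9, bonded to N3 alone, bears the negative charge. N3 has four substituents. These are O9, an amino group, an ethyl group attached through its methylene carbon C8, and an iminomethyl group, whose carbon bears one hydrogen and is double-bonded to a nitrogen that also bears one hydrogen. C8 bears two hydrogens and a methyl group beside its bond to N3. C8 and O9 are both bonded to N3, so the new bond joins two neighbours of one atom. In the product `[H]/N=C\[N:3](N)[O:9][CH2:8]C`, the new bond C8-O9 makes O9 the link between N3 and the ethyl group, N3 now bears three substituents, and neither N3 nor O9 carries a formal charge. One level throughout, B3LYP-D3(BJ)/def2-SVP, gas phase, geometries and harmonic frequencies included; in this class one molecule passes through the saddle point; each barrier is taken from the minimum at the reactant end of the path. Zero-point energy is what a molecule's vibrations keep at absolute zero; a barrier takes in its change from starting point to saddle point. With zero-point energy the barrier of this step reads 54.4 kcal/mol, in electronic energy 56.3 kcal/mol: they differ by the correction, -1.9 kcal/mol. 137 steps of the class are counted: their median correction is -2.1 kcal/mol, and four of five run from -2.7 kcal/mol to -0.9 kcal/mol; this step's correction lies inside that range. To estimate a further step of this class, take 2.1 kcal/mol off its electronic barrier and expect to be within 1.2 kcal/mol, as for at least four in five counted steps. Applied here the rule yields 54.2 kcal/mol, the calculation 54.4 kcal/mol; that leaves 0.2 kcal/mol, which is inside the margin.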